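`[CH:7]#[N+:8][NH-:3].C/[CH:2]=[CH:4]\C#N>>C[C@H:2]1[CH:7]=[N:8][NH:3][C@H:4]1C#N`

`[CH:7]#[N+:8][NH-:3].CO/[CH:4]=[CH:2]\C>>CO[C@H:4]1[NH:3][N:8]=[CH:7][C@H:2]1C`

Taken from left to right as drawn, each of the two reactions is a 1,3-dipolar cycloaddition of a nitrile imine to an alkene.

Same in both members: the nitrile imine `[CH:7]#[N+:8][NH-:3]` on the left-hand side, and an alkene partner with a methyl group on C2. The cyano member's alkene is `C/[CH:2]=[CH:4]\C#N`, the methoxy member's is `CO/[CH:4]=[CH:2]\C`. The right-hand side of each is one molecule with a ring of five atoms, C2, C7, N8, N3 and C4: `C[C@H:2]1[CH:7]=[N:8][NH:3][C@H:4]1C#N` for the cyano member, `CO[C@H:4]1[NH:3][N:8]=[CH:7][C@H:2]1C` for the methoxy member. New on the right are C7-C2 and N3-C4, two bonds that the left-hand side lacks. C2-C4 drops to a single bond. C7-N8, a triple bond on the left, is a double bond on the right. No pair of bonded atoms comes apart. The one changed group is on C4: cyano in the cyano member, methoxy in the methoxy member. On both sides it sits directly on C4, an atom whose bonds change, and on the right-hand side C4 is the ring carbon bonded to N3.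

What is compared throughout is the electronic reaction energy in the gas phase; reaction energies are ranked with their signs, the more negative being the lower, and not ranked at 1.0 kcal/mol or less apart; reactants and products keep the structures optimised at B3LYP-D3(BJ)/def2-SVP, at whichever level their energy is computed; right-hand side less left-hand side, taken between the separate, relaxed molecules of the two sides: that is either member's reaction energy.

Taken at B3LYP-D3(BJ)/def2-SVP, the reaction energy is -56.2 kcal/mol in the cyano member's case and -64.0 kcal/mol in the methoxy member's: a difference of 7.8 kcal/mol, and the methoxy member lies lower.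

At ωB97M-V/def2-TZVP, -62.7 kcal/mol is computed as the reaction energy of the cyano member, -69.9 kcal/mol as that of the methoxy member, so that the methoxy member lies 7.2 kcal/mol lower.

Run the methoxy member's reaction forwards and the cyano member's backwards, on paper: the energy of that exchange is the methoxy member's reaction energy less the cyano member's.

Putting ωB97M-V/def2-TZVP in place of B3LYP-D3(BJ)/def2-SVP shifts the cyano member's reaction energy by -6.5 kcal/mol and the methoxy member's by -5.9 kcal/mol: the difference goes from -7.8 kcal/mol to -7.2 kcal/mol, a change of 0.6 kcal/mol.

The count for this class covers 178 pairs built from 213 reactions: signs aside, the median is 5.2 kcal/mol for a reaction energy's shift and 0.6 kcal/mol for a difference's change, and 1.0 kcal/mol bounds the change in eight pairs out of ten; a lower member can be named at B3LYP-D3(BJ)/def2-SVP in 123 pairs: at ωB97M-V/def2-TZVP the same member is lower in 103, the other in 3, and the call is too close in 17; this pair is one of the pairs counted for the class.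

Given a further pair from this class, the difference at B3LYP-D3(BJ)/def2-SVP is kept as the estimate at ωB97M-V/def2-TZVP, with 1.0 kcal/mol either way covering eight cases out of ten; in 103 of the 123 ranked pairs the lower member stays the same; single reaction energies are shifted at least twice as much, 5.2 kcal/mol against 0.6 kcal/mol in the median; agreement between the two settings is counted; the accuracy of either level is a separate matter.

This pair: a change of 0.6 kcal/mol in the difference, within the 1.0 kcal/mol that covers eight pairs in ten; and the methoxy member keeps the lower reaction energy from B3LYP-D3(BJ)/def2-SVP to ωB97M-V/def2-TZVP.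

How often such an estimate holds was counted on some computed cases of the class; for further cases it may hold less often.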